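Here is `[NH2:4][c:9]1[c:3](-[c:5]2[n:6]ccc[c:8]2[F:2])[cH:7]c2c(n1)cc(cc2)N(C)C`, compound P. I start at the dimethylamino group and step onto the benzene ring that carries it. That ring is fused to a pyridine ring, and together they make a quinoline. I follow the quinoline edge past its ring nitrogen to C9, then on to C3. C3 sits between C9 and C7. From C3 a single bond runs out to C5 of a separate pyridine ring, and C5-C3 is the moving part. Both energies and geometries stem from a neural network potential, OrbMol v2. Next to the axis of compound P, C9 bears an amino group, C7 bears a hydrogen, C8 bears a fluorine and N6 is bare.

Next I draw `[c:13]1(ncn[c:15]([c:17]1-[c:11]1[c:12](F)ccc[cH:10]1)[N:14]1CCC(c2nc(-c3ccc(c(c3)C(F)(F)F)F)cn2C)CC1)N`, compound Q. I enter at the methyl group on the nitrogen of an imidazole ring. That ring holds a benzene ring bearing a fluorine and, on the neighbouring carbon, a trifluoromethyl group. The imidazole ring also holds a piperidine ring through a carbon. I cross the piperidine ring to its nitrogen, N14. N14-C15 leads into a pyrimidine ring. I go around that ring to C17, which sits between C13 and C15. C17-C11 reaches another benzene ring, and that bond is the moving part. Next to the axis of compound Q, C12 bears a fluorine, C10 bears a hydrogen, C15 bears a nitrogen substituent and C13 bears an amino group.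

Then comes `c1(ccc(C(Nc2ccnn2C)=O)cc1NC(c1c[n:18][n:21]([c:19]1[NH2:25])-[c:20]1[c:23](ccc[cH:22]1)F)=O)C`, compound R. I enter at a pyrazole ring with a methyl group on its nitrogen. An amide joins that ring to a benzene ring. The same benzene ring holds a methyl group, and beside it the nitrogen of another amide. The carbonyl of this amide leads to a further pyrazole ring. I walk around it to N21, which sits between N18 and C19. N21-C20 carries a benzene ring and is the moving part. Of the four atoms beside the axis of compound R, C19 bears an amino group, N18 is bare, C23 bears a fluorine and C22 bears a hydrogen. Each shows a biaryl-type turn through the plane.

How do the barriers rank? I take them in drawing order. Barriers start from the starting form, as gas-phase electronic energy. The path takes a climb of 2.5 kcal/mol to the saddle point for compound P. One starting conformer of each molecule was followed. In the flat form of compound P C8 lines up with C7, and N6 with C9. In the form it leaves the angle between the two ring planes of compound P is about 40°, at the saddle point 0°, in the form it reaches about 40°. Where C8 of compound P passes C7, F2···H7 closes to 2.01 Å at the transition state. The group joined through C9-N4 of compound P turns as well. The end minus the start of compound P is 0.1 kcal/mol, too little to call one the lower.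

Next comes a saddle point 17.9 kcal/mol above the start for compound Q. At the saddle point C15 of compound Q faces C10 and C13 faces C12. The twist of one ring against the other of compound Q moves from about 65° through 4° at the saddle point to about 60°. On the edge where C15 of compound Q faces C10, the closest contact at the transition state is N14···H10 at 2.13 Å. The end minus the start of compound Q is 0.3 kcal/mol, too little to call one the lower. The potential imitates ωB97M-V in def2-TZVPD.

Last I find a climb of 9.3 kcal/mol to the saddle point for compound R. At the saddle point C19 of compound R faces C22 and N18 faces C23. In the form it leaves the twist about N21-C20 of compound R is about 65°, at the saddle point 9°, in the form it reaches about 70°. At the saddle point, where C19 of compound R meets C22, H25···H22 is down to 1.84 Å. Each molecule has a single computed saddle point here, and more may exist. The end of compound R lies at 0.5 kcal/mol against the start, which counts as level. These molecules differ in more than the groups beside the axis. I lay the barriers side by side. The barriers rise in the order compound P, compound R, compound Q.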